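Let us start with what the drawing itself tells us. The first partner is `C=C[C:1]([CH:8]=[CH2:4])=[O:9]`: a ketone whose carbonyl carbon C1 carries a vinyl group on each side. One of those vinyl arms, C8 and its terminal methylene C4, is the arm that reacts, and with C1 and the carbonyl oxygen O9 it makes a chain of four atoms. The other vinyl group stays on C1 as a spectator. The second partner is `C1C[CH:6]=[CH:5]O1`, a ring of five atoms with one oxygen; that oxygen sits directly on C5, and C5 is doubly bonded to C6. In the product `C=C[C:1]1=[CH:8][CH2:4][C@H:6]2CCO[C@H:5]2[O:9]1` the bond C4-C6 forms and the bond O9-C5 forms, so C5 ends up carrying two oxygens. Alongside, C4-C8 drops to a single bond, C6-C5 drops to a single bond, C1-O9 drops to a single bond, and C8-C1 rises to a double bond. At the saddle point the reacting atoms form a ring of six atoms, in the exo arrangement.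

What would one expect from these structures alone? The forecaster reasoned that the ring oxygen pushes electron density onto C6, and it reasoned that C4 is the electrophilic carbon of the four-atom chain. The carbon-carbon contact should then be the best orbital match, so the carbon-carbon bond would run ahead of the carbon-oxygen bond. The forecaster thought that no intermediate would appear in spite of this uneven pace. It reasoned that a cycloaddition releasing energy should have a transition state with long forming bonds. The barrier was expected to be moderate.

Now we walk along the computed path, and we need two conventions. For the energies: unless something else is named, an energy here is an electronic energy at B3LYP-D3(BJ)/def2-SVP in the gas phase, and a barrier is counted from the complex of the two partners. For the bonds: by bond order is meant the Wiberg bond order in the IAO basis.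

We look at the two contacts near the reactant end of the path, where at 3% of the stretch of the path in which the bonds change the electronic energy at B3LYP-D3(BJ)/def2-SVP in the gas phase is 9.1 kcal/mol above the complex of the two partners, with C4-C6 at 2.58 Å (bond order 0.08), O9-C5 at 2.59 Å (0.04).

How high is the top? The path's own summit is a 16.5 kcal/mol barrier in electronic energy above the complex of the two partners at B3LYP-D3(BJ)/def2-SVP in the gas phase. On the same geometries we also have a 21.2 kcal/mol barrier in electronic energy above the complex of the two partners at ωB97M-V/def2-TZVP//B3LYP-D3(BJ)/def2-SVP in the gas phase. On the height, the blind forecast of 17.0 kcal/mol for the barrier in electronic energy above the complex of the two partners at B3LYP-D3(BJ)/def2-SVP in the gas phase was 0.5 kcal/mol too high, which counts as a hit.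

Where along the bond changes does that summit stand? The blind forecast that the transition state would be early holds: judged by how far the bond changes have come, the transition state is early.

Next we go to the middle of the stretch and look at the same two contacts again: at 50% of the stretch of the path in which the bonds change the electronic energy at B3LYP-D3(BJ)/def2-SVP in the gas phase is 12.6 kcal/mol above the complex of the two partners, with C4-C6 at 1.85 Å (bond order 0.71), O9-C5 at 2.22 Å (0.31).

Do the two new bonds keep pace with one another? As for the sequence, the blind forecast that C4-C6 would change before O9-C5 along the path holds: along the path O9-C5 lags behind C4-C6.

What remains is the overall form of the profile between the complex and the product. The forecast that the path would run in one stage holds: the path runs in one stage.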